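What does it cost to close the five-membered ring of `F[C@@H]1CC(c2cccs2)=NO1` from two open molecules? The step as drawn is `c1csc([C:7]#[N+:5][O-:8])c1.F[CH:4]=[CH2:1]>>F[C@H:4]1[O:8][N:5]=[C:7](c2cccs2)[CH2:1]1`. The step drawn here, read from left to right, is a 1,3-dipolar cycloaddition of a nitrile oxide to an alkene. Partner A is `[O-:8][N+:5]#[C:7]c1cccs1`, which bears N5, C7 and O8, and partner B is `[CH2:1]=[CH:4]F`, which bears C1 and C4.

In partner A, C7 bears the thiophene ring and is joined by a triple bond to N5, and N5 carries O8. N5 has a formal positive charge and O8 a formal negative charge. In partner B, a carbon-carbon double bond links C1 and C4; C4 bears the fluorine atom, and C1 is a methylene end. The product joins C7 to C1 and O8 to C4, so a ring closes through C1, C4, O8, N5 and C7. Two bonds form, C7-C1 and O8-C4. C1-C4 drops to a single bond. The product draws C7-N5 as a double bond, and N5 carries no formal charge there. The thiophene ring stays on C7 and the fluorine atom stays on C4.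

Several points are open. How long are the new bonds at the saddle point, and how far has each come? Does the path run in one stage or in more? Which partner gives electrons to the other? What does it cost to bend each partner into shape, and how high is the barrier?

The optimised structure of the saddle point shows C7-C1 at 2.21 Å and O8-C4 at 2.36 Å at the transition state. The product end has C7-C1 at 1.51 Å at the product end of the path and O8-C4 at 1.40 Å. Bond orders are Wiberg bond orders in the IAO basis and charges are IAO charges, at B3LYP-D3(BJ)/def2-SVP. For the two new bonds, the bond order of C7-C1 at the transition state, 0.29, is larger than that of O8-C4, 0.20. In terms of progress, C7-C1 stands at 30% of its change in bond order at the transition state, and O8-C4 stands at 20% of its change in bond order. The bonds already present in the partners show a C7-N5 bond order of 2.04, a C1-C4 bond order of 1.63 and an O8-N5 bond order of 1.41. Across the whole ring, on average the two forming bonds stand at 25% of their change in bond order, and the saddle point is early. The path runs in one stage.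

The frontier orbitals bear on the direction of electron flow: the gap from the HOMO of partner B to the LUMO of partner A at B3LYP-D3(BJ)/def2-SVP, 5.6 eV, is smaller than the gap from the HOMO of partner A to the LUMO of partner B at B3LYP-D3(BJ)/def2-SVP, 6.6 eV. Counted over each whole molecule, partner B has given up 0.05 e of charge at the transition state, and partner A has taken up 0.05 e of charge at the transition state.

Bending each partner into shape has its price, and with that question energies enter. What follows is electronic energy with zero-point energy at ωB97M-V/def2-TZVP on geometries from B3LYP-D3(BJ)/def2-SVP in the gas phase, with each barrier counted from the complex of the two partners, wherever nothing else is named. For the two bent partners, the calculation finds that the electronic distortion energy of partner B at B3LYP-D3(BJ)/def2-SVP in the gas phase, 3.8 kcal/mol, is smaller than that of partner A, 18.7 kcal/mol. Set against this cost stands an electronic interaction energy of -12.7 kcal/mol between the two distorted partners at the transition state at B3LYP-D3(BJ)/def2-SVP in the gas phase. The climb itself comes out as a barrier that comes to 17.5 kcal/mol in electronic energy with zero-point energy above the complex of the two partners at ωB97M-V/def2-TZVP//B3LYP-D3(BJ)/def2-SVP in the gas phase. The step ends with a -51.7 kcal/mol reaction energy in electronic energy with zero-point energy between the minima at the two ends of the path at ωB97M-V/def2-TZVP//B3LYP-D3(BJ)/def2-SVP in the gas phase.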